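How can one saddle point have several barriers, and which of them is the barrier of this step?

Let us leave the energies aside for a moment and look at the molecules. Here is the step as drawn: `C[C:2](C)=[CH:6][CH:4]=[O:3].CS[C:7](C)=[CH2:8]>>CS[C@:7]1(C)[O:3][CH:4]=[CH:6][C:2](C)(C)[CH2:8]1`. On the left, C2 carries two methyl groups and stands in a double bond to C6. C6 is joined to C4, which bears one hydrogen and a double bond to O3. In the second reactant, C7 carries a methyl group and a methylthio group, and it stands in a double bond to C8, a bare methylene end.

Two bonds form: C2-C8 and O3-C7. They close a ring of six atoms in the product, with O3, C4, C6, C2, C8 and C7 in it. C6-C4 rises to a double bond. C2-C6 drops to a single bond, C4-O3 drops to a single bond, and C8-C7 drops to a single bond. As drawn, from left to right, this step is a hetero-Diels-Alder reaction of a heterodiene with an alkene.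

Now the questions. How high does the saddle point stand? From which starting point is that height taken? How far does the number move when the geometries stay fixed and the energy method changes?

Unless something else is named, an energy here is an electronic energy at ωB97M-V/def2-TZVP on geometries from B3LYP-D3(BJ)/def2-SVP in the gas phase and a barrier is counted from the separated molecules. The step then has a barrier that comes to 18.8 kcal/mol in electronic energy above the separated molecules at ωB97M-V/def2-TZVP//B3LYP-D3(BJ)/def2-SVP in the gas phase.

That zero belongs to the two molecules apart from each other. They also form a complex, and the count can start from it. Measured from there, the step has a barrier that comes to 25.3 kcal/mol in electronic energy above the complex of the two partners at ωB97M-V/def2-TZVP//B3LYP-D3(BJ)/def2-SVP in the gas phase. How wide is the gap between the two zeros at the level of the geometries? Counted from the complex of the two partners the barrier in electronic energy at B3LYP-D3(BJ)/def2-SVP in the gas phase is 9.6 kcal/mol higher than counted from the separated molecules. Keep basis-set superposition in mind: with a double-zeta basis, partners that sit close use each other's basis functions, so the complex and the saddle point both come out a few kcal/mol too low relative to the separated molecules.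

Now hold the structures fixed and change only the method that supplies the energy. On the geometries optimised at B3LYP-D3(BJ)/def2-SVP, the saddle point's and those of the minima on both sides, the barrier in electronic energy above the separated molecules in the gas phase comes to 12.6 kcal/mol at B3LYP-D3(BJ)/def2-SVP, 16.0 kcal/mol at M06-2X/6-311+G(d,p), 13.5 kcal/mol at PBE0-D3(BJ)/def2-TZVP and 18.8 kcal/mol at ωB97M-V/def2-TZVP. Take the shifts one at a time. In electronic energy in the gas phase, the change from B3LYP-D3(BJ)/def2-SVP to M06-2X/6-311+G(d,p)//B3LYP-D3(BJ)/def2-SVP raises the barrier, counted from the separated molecules, by 3.4 kcal/mol. In electronic energy in the gas phase, the change from B3LYP-D3(BJ)/def2-SVP to PBE0-D3(BJ)/def2-TZVP//B3LYP-D3(BJ)/def2-SVP moves the barrier, counted from the separated molecules, by 0.9 kcal/mol: the two values count as about the same.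

One question remains: where does the step lead? The step has a -14.0 kcal/mol reaction energy in electronic energy between the minima at the two ends of the path at B3LYP-D3(BJ)/def2-SVP in the gas phase. The path shows a -19.3 kcal/mol reaction energy in electronic energy between the minima at the two ends of the path at ωB97M-V/def2-TZVP//B3LYP-D3(BJ)/def2-SVP in the gas phase.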